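`COC(=O)[C:2](S(C)(=O)=O)=[N+:5]=[N-:7].N#CC[C:3]#[CH:4]>>COC(=O)[C@@:2]1(S(C)(=O)=O)[N:5]=[N:7][CH:4]=[C:3]1CC#N`

`COC(=O)[C:2](S(C)(=O)=O)=[N+:5]=[N-:7].c1coc([C:3]#[CH:4])c1>>COC(=O)[C@@:2]1(S(C)(=O)=O)[N:5]=[N:7][CH:4]=[C:3]1c1ccco1`

The two reactions shown share their class: either one, taken from left to right as drawn, is a 1,3-dipolar cycloaddition of a diazo compound to an alkyne.

The cyanomethyl member and the 2-furyl member start from the same diazo compound on the left-hand side. Its carbon C2 carries a methyl ester group and a methylsulfonyl group and is doubly bonded to N5, which is doubly bonded to the terminal N7, with a formal positive charge on N5 and a formal negative charge on N7. The other molecule on the left-hand side is in each case a terminal alkyne, with the triple bond C3-C4 and a hydrogen on C4. The right-hand side of each reaction is a single molecule, a five-membered ring of C2, C3, C4, N7 and N5. Two bonds are new on that side: C2-C3 and N7-C4. C2-N5 drops to a single bond, C3-C4 is a double bond in place of the triple bond, and the two formal charges are gone. The one group that is changed stands on C3. In the cyanomethyl member it is a methylene carbon bearing a cyano group; in the 2-furyl member it is a furan ring, bonded through the ring carbon next to its oxygen. On the left-hand side this group sits on the alkyne carbon C3, and on the right-hand side on the ring carbon C3. That places it directly on an atom whose bonds change, one end of the new bond C2-C3.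

Which member has the lower, that is the more negative, reaction energy is said only for differences above 1.0 kcal/mol; the four reaction energies are computed at B3LYP-D3(BJ)/def2-SVP for the gas phase; for both members the reaction energy is taken between the separate, relaxed molecules of the two sides, right-hand side less left-hand side; the four numbers rest on the structures optimised at B3LYP-D3(BJ)/def2-SVP, on which the harmonic frequencies are computed at the same level; in the free energies the temperature is 298.15 K and each molecule is an ideal gas at 1 atm; both reactions join two molecules into one; the entropy lost with the free motion of two molecules enters only the free energy, with a plus sign. For the reaction energy in electronic energy the calculation returns -54.9 kcal/mol for the cyanomethyl member and -56.4 kcal/mol for the 2-furyl member; the difference comes to 1.5 kcal/mol, and the lower value belongs to the 2-furyl member. In free energy the cyanomethyl member shows a reaction energy of -37.3 kcal/mol, the 2-furyl member one of -38.3 kcal/mol: a difference of 1.0 kcal/mol, too close to call. Subtracting the cyanomethyl member's reaction energy from the 2-furyl member's gives the energy of a formal exchange: the 2-furyl member's reaction forwards, the cyanomethyl member's backwards. As the kind of energy changes, the cyanomethyl member's reaction energy shifts by +17.6 kcal/mol, the 2-furyl member's by +18.1 kcal/mol; the difference between the two changes by 0.5 kcal/mol, from -1.5 kcal/mol to -1.0 kcal/mol. Within the class (329 counted pairs from 315 reactions), signs aside, the median is 17.5 kcal/mol for a reaction energy's shift and 0.5 kcal/mol for a difference's change, and 1.3 kcal/mol bounds the change in eight pairs out of ten; a lower member is named in electronic energy in 261 pairs; in free energy that member stays lower in 231, gives way in none, and the call is too close in 30; that count includes this pair. Looking ahead to the next pair of this class, the difference in electronic energy serves as the estimate in free energy, to within 1.3 kcal/mol eight times out of ten; the lower member stays the lower in 231 of 261 pairs that can be ranked; for a single reaction energy the median shift is 17.5 kcal/mol, two times the difference's 0.5 kcal/mol or more; the counts compare one setting with the other and give no verdict on the harmonic treatment. Carried over unchanged, this pair's difference would be off by 0.5 kcal/mol, within the 1.3 kcal/mol allowed; the 2-furyl member lies lower in electronic energy, while in free energy no lower member can be named.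

How often such an estimate holds was counted on some computed cases of the class; for further cases it may hold less often.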